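I begin with `c1c2[c:7]([cH:6]cc1)[c:9]([cH:5]c(n2)C)-[n:8]1[c:4]2c(cc(OC)c[cH:2]2)c[cH:3]1`, case A, at its methoxy group. That group sits on the benzene ring of an indole. I walk around this ring to the fused carbon C4 and step across to the ring nitrogen N8. N8 carries a quinoline through C9. A methyl group sits on the quinoline carbon next to C5, and the ring nitrogen lies one step on. The moving part is N8-C9.

Behind both geometries and energies stands OrbMol v2, a neural network potential.

Now `[c:16]1([cH:20]nn2[c:15]1[n:14]cc(-c1ccc(N3[C@@H](C)CNC[C@H]3C)cc1)c2)-[c:18]1[cH:11]cc(S(=O)(N)=O)c2ccc[cH:19][c:17]21`, case B. I begin at the piperazine, with its two methyl groups beside the nitrogen that holds a benzene ring. The opposite corner of that benzene ring holds a fused pair, a six-membered ring sharing a bond with a five-membered ring, with three nitrogens between them. I walk through to C16 in the five-membered ring. C16 carries a naphthalene through C18, and a sulfonamide group sits on that ring opposite C18. The moving part is C16-C18.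

Each shows a turn about the bond between two aromatic rings, by way of the flat form.

I lay the two axes side by side. Each joins a five-membered ring to a fused pair of six-membered rings. The difference at the axis is its atom on the five-membered side: nitrogen N8 in case A, carbon C16 in case B. Of the four atoms beside the axis of case A, C4 belongs to a fused ring, C3 bears a hydrogen, C7 belongs to a fused ring and C5 bears a hydrogen. Next to the axis of case B, C15 belongs to a fused ring, C20 bears a hydrogen, C17 belongs to a fused ring and C11 bears a hydrogen. The neighbours differ one step out. Beside C4 stands a carbon bearing H2. Beside C15 stands N14, a ring nitrogen with no hydrogen on it.

I take case A through the crossing first. In the flat form of case A C4 lines up with C5, and C3 with C7. The twist about N8-C9 of case A reads 7° at the top, against about 55° at the outset and about 55° at the finish. The torsion C4-N8-C9-C7 of case A is 174° at the top. On the edge where C4 of case A faces C5, the closest contact at the top is H2···H5 at 1.76 Å. At the top, where C3 of case A meets C7, H3···H6 is down to 1.70 Å. N8-C9 of case A stays at 1.41 Å throughout. The angle N8-C9-C7 of case A goes from 120° at the outset to 125° at the top and to 120° at the finish.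

What does this crossing cost?

The scale is gas-phase electronic energy, from the first minimum.

I read a saddle point 14.9 kcal/mol above the start for case A.

Each barrier comes from one starting conformer only.

The end minus the start of case A is 0.0 kcal/mol, too little to call one the lower.

Now I turn the other molecule. Going through the plane brings C15 of case B past C11 and C20 past C17. The twist of one ring against the other of case B is about 45° at the outset, 1° at the top and about 45° at the finish. At the top the dihedral angle C15-C16-C18-C17 of case B comes to 179°. At the top, where C15 of case B meets C11, N14···H11 is down to 2.11 Å. At the top, where C20 of case B meets C17, H20···H19 is down to 1.69 Å. At the top the angle C15-C16-C18 of case B comes to 125°; it is 127° at the outset and 127° at the finish. C16-C18 of case B reads 1.48 Å at the top, against 1.47 Å at the outset and 1.47 Å at the finish.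

Here the profile tops out at a saddle point 5.8 kcal/mol above the start for case B. The end of case B lies at 0.0 kcal/mol against the start, which counts as level.

Each molecule has a single computed transition state here, and others may exist.

I keep both numbers tied to these single paths.

The potential imitates ωB97M-V with def2-TZVPD.

Now I set the two barriers against each other.

The barrier of case A is 9.1 kcal/mol higher than that of case B.

I look back along both walks, past the methoxy group and the piperazine.

These molecules differ in more than the groups beside the axis.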